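Let us start with what stands on the board. The diene is `F[C:6]([CH:1]=[CH2:2])=[CH2:7]`, with a fluorine on C6. Its partner in the methoxy member is `CO/[CH:3]=[CH:5]/C=O`, and in the ethyl member it is `CC/[CH:3]=[CH:5]/C=O`. Both partners carry the aldehyde group on C5. The one change is the group on C3, methoxy or ethyl. Two bonds form, C2-C5 and C7-C3, and the reacting atoms make a ring of six atoms. C3 is one end of the new bond C7-C3, and the changed group sits right on that atom.

What might we make of this from the structures alone? The forecaster reasoned that the aldehyde on C5 would pull density out of the C5-C3 double bond. It reasoned that anything feeding density back into that alkene would slow the reaction. The forecaster expected the ethyl group to be a weak donor that leaves the alkene a fairly good acceptor. The forecaster expected the oxygen lone pair of the methoxy group to conjugate through C5-C3 into the aldehyde and make the alkene less electron-poor. It judged that the smaller size of methoxy would count for less than this electronic penalty. The forecaster concluded that the ethyl member would have the lower barrier and guessed a figure for the gap.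

What follows is electronic energy at ωB97M-V/def2-TZVP on geometries from B3LYP-D3(BJ)/def2-SVP in the gas phase wherever nothing else is named, with each barrier counted from the separated molecules. Each member's transition state is the endo one; the exo paths are not compared here. The blind forecast that the ethyl member would have the lower barrier holds: the barrier in electronic energy above the separated molecules at ωB97M-V/def2-TZVP//B3LYP-D3(BJ)/def2-SVP in the gas phase for the ethyl member, 20.2 kcal/mol, is lower than that for the methoxy member, 24.0 kcal/mol. As for the size of the gap, the blind forecast of 3.0 kcal/mol for the gap by which the ethyl member would lie below the other, both barriers taken in electronic energy above the separated molecules at ωB97M-V/def2-TZVP//B3LYP-D3(BJ)/def2-SVP in the gas phase, came out 0.8 kcal/mol too small, which counts as a hit. From one group on C3 to the other, the barrier in electronic energy above the separated molecules at ωB97M-V/def2-TZVP//B3LYP-D3(BJ)/def2-SVP in the gas phase of the methoxy member lies 3.8 kcal/mol above that of the ethyl member.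

Now we look at the transition states. The changed group sits on C3. Our next question is the length of the bond that closes there. C7-C3 at the transition state of the ethyl member, 2.06 Å, is shorter than that bond at the transition state of the methoxy member, 2.12 Å. At the aldehyde end, C2-C5 at the transition state of the methoxy member, 2.36 Å, is shorter than that bond at the transition state of the ethyl member, 2.54 Å. Within the methoxy member, C7-C3 at the transition state of the methoxy member, 2.12 Å, is shorter than C2-C5, 2.36 Å. Within the ethyl member, C2-C5 at the transition state of the ethyl member, 2.54 Å, is longer than C7-C3, 2.06 Å.

How far have the bonds come? By bond order is meant the Wiberg bond order in the IAO basis, at B3LYP-D3(BJ)/def2-SVP. The mean share of their change in bond order that the two forming bonds have made at the transition state of the ethyl member, 35%, and that at the transition state of the methoxy member, 37%, are about the same. Taking the ethyl member on its own, C7-C3 is further along than C2-C5 at the transition state of the ethyl member. How evenly do the two bonds change? The synchronicity at the transition state of the ethyl member, 0.66, is smaller than that at the transition state of the methoxy member, 0.81. Placing both on the path, the transition state is early in both members.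

At the end of the step, with the ring closed, the reaction energy in electronic energy between the separate, relaxed molecules of the two sides at ωB97M-V/def2-TZVP//B3LYP-D3(BJ)/def2-SVP in the gas phase for the methoxy member, -38.4 kcal/mol, is higher than that for the ethyl member, -43.0 kcal/mol. From the calculation that supplied the geometries, the barrier in electronic energy above the separated molecules at B3LYP-D3(BJ)/def2-SVP in the gas phase for the ethyl member, 13.2 kcal/mol, is lower than that for the methoxy member, 17.3 kcal/mol.

Does the C2-C5 distance at the transition state go along with the barrier in this pair?

In this pair the lower barrier in electronic energy above the separated molecules at ωB97M-V/def2-TZVP//B3LYP-D3(BJ)/def2-SVP in the gas phase goes with the longer C2-C5 distance at the transition state.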